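Which bonds change in `COC(=O)[c:5]1nc[cH:2][n:3][n:4]1.CS[C:9]#[CH:7]>>COC(=O)[c:5]1nc[cH:2][cH:7][c:9]1SC.[N:3]#[N:4]`, and what barrier does the calculation give for this step? C5-C9 and C2-C7 have to be made, and C5-N4 and N3-C2 have to be broken. The step drawn here, read from left to right, is a Diels-Alder reaction of a triazine or pyridazine with an alkyne in which dinitrogen leaves in the same kinetic step. From the saddle point the path followed at this level leads down to the aromatic ring and dinitrogen and passes the bicyclic adduct's geometry without stopping at a minimum. The molecule `COC(=O)[c:5]1nc[cH:2][n:3][n:4]1` is a six-membered ring with three nitrogen atoms: N3 and N4 are bonded to each other, and a third nitrogen lies between C5 and an unlabelled ring carbon. C5 carries the methyl ester group and is bonded to N4 and to that third nitrogen. C2 carries a hydrogen and is bonded to N3. The partner `[CH:7]#[C:9]SC` is a terminal alkyne with the triple bond C9-C7: C9 carries the methylthio group and C7 carries a hydrogen. The new ring of `COC(=O)[c:5]1nc[cH:2][cH:7][c:9]1SC` is a pyridine in which the two alkyne carbons stand where N3 and N4 stood, with the ester group on C5 next to the methylthio group on C9, and a hydrogen on each of C7 and C2. N3 and N4 leave as `N#N`. Geometries from B3LYP-D3(BJ)/def2-SVP; on them electronic energies in the gas phase, barriers from the separated molecules. Between M06-2X/def2-TZVP and ωB97M-V/def2-TZVP this step's barrier moves by +0.4 kcal/mol: from 20.8 kcal/mol to 21.2 kcal/mol. Of its class 296 steps are computed alike: for them that move has a median of -0.5 kcal/mol, and eight of ten lie between -1.0 kcal/mol and -0.1 kcal/mol: this step lies over the upper end of that span. A small median move, -0.5 kcal/mol: the allowance is what to mind; take the barrier at M06-2X/def2-TZVP of a next step computed alike and add the median of its class; the barrier at ωB97M-V/def2-TZVP should lie within 0.5 kcal/mol of that: among the steps counted the allowance covered eight of ten or more. On this step itself the barrier at M06-2X/def2-TZVP lies 0.4 kcal/mol from the one at ωB97M-V/def2-TZVP; the median added brings it to 20.3 kcal/mol, 0.9 kcal/mol away: outside the allowance; here the barrier at M06-2X/def2-TZVP taken as it is lies nearer than the sum. This step is itself among the 296 steps counted.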